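A: Take the step as drawn: `COC(OC)[C:1]1=[CH:2][C@@H:6]([SiH3:5])[CH:7]=[CH:3]1>>COC(OC)[C:1]1=[CH:3][C@H:7]([SiH3:5])[CH:6]=[CH:2]1`. The forecaster's first thought was that silicon would gladly bridge two carbons at once.

B: Before we follow that thought, what can be read off the drawing?

A: There is a five-membered ring of C1, C2, C6, C7 and C3. C6 is the one saturated ring carbon and carries the silyl group with its silicon, Si5. C1 carries the dimethoxymethyl group. The double bonds of the ring are C1-C2 and C7-C3.

B: And what has to change on the way to the other side?

A: Si5-C6 breaks and Si5-C7 forms. C6-C2 rises to a double bond, and so does C3-C1. C7-C3 drops to a single bond, and so does C1-C2. The step drawn here, read from left to right, is a [1,5]-sigmatropic shift of a silyl group around a cyclopentadiene ring.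

B: What did the forecaster make of the climb?

A: It reasoned that the long, polarisable bond to silicon would give way readily. It expected the five-membered ring to carry the developing negative charge well. The forecaster concluded that this shift should be easy, easier than the matching shift of a hydrogen or an alkyl group.

B: And the geometry at the top?

A: The forecaster pictured silicon poised midway between C6 and C7. It expected both silicon-carbon distances to be equal and stretched well beyond a normal single bond.

B: Does the group on C1 upset that picture?

A: The forecaster reasoned that C1 stood at equal remove from C6 and C7. It argued that the group on C1 could not bias the transition state toward either end. It concluded that the transition state should be central.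

B: Then to the calculation. How high is the climb?

A: Unless something else is named, an energy here is an enthalpy at PBE0-D3(BJ)/def2-SVP on geometries from B3LYP-D3(BJ)/def2-SVP in the gas phase, and a barrier is counted from the minimum at the reactant end of the path. For this shift the calculation gives a barrier of 10.6 kcal/mol in enthalpy above the minimum at the reactant end of the path at PBE0-D3(BJ)/def2-SVP//B3LYP-D3(BJ)/def2-SVP in the gas phase. The blind forecast of 14.0 kcal/mol for the barrier in enthalpy above the minimum at the reactant end of the path at PBE0-D3(BJ)/def2-SVP//B3LYP-D3(BJ)/def2-SVP in the gas phase came out 3.4 kcal/mol too high.

B: What does the path look like around that point?

A: The path has a single stage. The transition state carries a single imaginary frequency of 366i cm-1. The shift as a whole comes with a reaction energy of -0.9 kcal/mol in enthalpy between the minima at the two ends of the path at PBE0-D3(BJ)/def2-SVP//B3LYP-D3(BJ)/def2-SVP in the gas phase.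

B: Now the silicon distances, one bond at a time. What happens to the bond that breaks?

A: The path starts with Si5-C6 measuring 1.92 Å at the reactant end of the path. The transition state has Si5-C6 measuring 2.15 Å at the transition state. The forecast of 2.25 Å for Si5-C6 came out 0.10 Å too long, which counts as a hit.

B: And the bond that forms?

A: The path ends with Si5-C7 measuring 1.92 Å at the product end of the path. The optimised transition state has Si5-C7 measuring 2.16 Å at the transition state. The forecast of 2.25 Å for Si5-C7 came out 0.09 Å too long, which counts as a hit.

B: Side by side, how do the two distances compare?

A: Si5-C7 at the transition state, 2.16 Å, and Si5-C6, 2.15 Å, are about the same.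

B: Distances are one measure. What do the bond orders say, on silicon and around the ring?

A: Charges are IAO charges and bond orders are Wiberg bond orders in the IAO basis, at B3LYP-D3(BJ)/def2-SVP. At silicon the calculation finds Si5-C7 with a bond order of 0.43 at the transition state and Si5-C6 with a bond order of 0.44. One pair of ring bonds stands at C6-C2 with a bond order of 1.34 and C7-C3 with a bond order of 1.34. The other pair stands at C3-C1 with a bond order of 1.42 and C1-C2 with a bond order of 1.41.

B: How is the motion over the top shared out?

A: Si5-C7 makes up 51% of the stretching of the two forming and breaking bonds in the imaginary mode, and Si5-C6 makes up 49% of the stretching of the two forming and breaking bonds in the imaginary mode.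

B: And how far have the two silicon bonds come?

A: Si5-C7 stands at 50% of its change in bond order at the transition state, and Si5-C6 stands at 49% of its change in bond order. On average the two forming and breaking bonds stand at 49% of their change in bond order.

B: Where does that leave the position of the transition state along the path?

A: The blind forecast that the transition state would be central holds: the saddle point is central.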